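`COC(=O)[C:3]#[N+:7][S-:4].CCO[C:2]1=[CH:9]CCC1`

Let us begin with what has to be made: the bonds to make are C3-C2 and S4-C9, in the step we write on the board as `COC(=O)[C:3]#[N+:7][S-:4].CCO[C:2]1=[CH:9]CCC1>>CCO[C@@:2]12CCC[C@@H:9]1[S:4][N:7]=[C:3]2C(=O)OC`. As drawn, from left to right, this step is a 1,3-dipolar cycloaddition of a nitrile sulfide to an alkene.

Nothing on the left is cut outright: every pair of atoms bonded on the left is still bonded on the right. What we do have to track is the drawn order of the bonds already there. C2-C9 is a double bond on the left and drops to a single bond on the right. C3-N7 is drawn triple on the left and double on the right.

Now let us read the partners atom by atom. The first is a chain of three atoms, C3, N7 and S4, with a formal plus charge on N7, a formal minus charge on S4, and the methyl ester group on C3. The second partner is a five-membered ring with an ethoxy group. Its double bond joins C2, which carries that ethoxy group, to C9, which carries one hydrogen. On the right, C3 is bonded to C2 and S4 to C9, so the two ends of the chain close a new ring through C2 and C9. That ring runs C2, C3, N7, S4, C9 and back to C2. The formal charges are gone on the right, and C2 now holds the ethoxy oxygen, C3, C9 and a methylene carbon of the old ring.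

We need some ground rules for the board: the level is B3LYP-D3(BJ)/def2-SVP in the gas phase and the energies are given in electronic energy, unless something else is named; a barrier is counted from the complex of the two partners. Also, by bond order is meant the Wiberg bond order in the IAO basis.

We keep our eyes on C3-C2 and S4-C9 as we move from the reactant end of the path. 25% into the stretch of the path in which the bonds change, the electronic energy at B3LYP-D3(BJ)/def2-SVP in the gas phase stands at 15.5 kcal/mol above the complex of the two partners; C3-C2 is 2.28 Å long (bond order 0.23), S4-C9 is 2.79 Å long (0.20).

Where does the transition state lie? The transition state lies at 32% of the stretch of the path in which the bonds change, and judged by how far the bond changes have come, the transition state is early.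

How high does the path stand there? The saddle point costs us a barrier in electronic energy above the complex of the two partners at B3LYP-D3(BJ)/def2-SVP in the gas phase that comes to 15.9 kcal/mol. Beside it stands a barrier in electronic energy above the complex of the two partners at ωB97M-V/def2-TZVP//B3LYP-D3(BJ)/def2-SVP in the gas phase that comes to 17.7 kcal/mol. The path has a single stage.

We return to C3-C2 and S4-C9 on the product side of the saddle point. 50% into the stretch of the path in which the bonds change, the electronic energy at B3LYP-D3(BJ)/def2-SVP in the gas phase stands at 11.5 kcal/mol above the complex of the two partners; C3-C2 is 1.96 Å long (bond order 0.57), S4-C9 is 2.61 Å long (0.51). At 50% of that stretch the path is not yet at its end: the energy there lies 46.3 kcal/mol above the minimum at the product end of the path. The calculation gives a reaction energy of -34.8 kcal/mol in electronic energy between the minima at the two ends of the path at B3LYP-D3(BJ)/def2-SVP in the gas phase. With the geometries unchanged, a better level, ωB97M-V/def2-TZVP, gives this step a reaction energy of -47.1 kcal/mol.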